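`Cl[C:4]1=[CH:7]C[CH:6]=[CH:2]1.COC(OC)[CH:5]=[O:3]`

One molecule is a five-membered carbon ring that bears one chlorine. The chlorine sits on C4, which is double-bonded to C7 and singly bonded to C2; C2 is double-bonded to C6, and a methylene carbon links C6 and C7. The other molecule is an aldehyde, with a dimethoxymethyl group on its carbonyl carbon C5 and O3 as the carbonyl oxygen. The reaction as drawn is `Cl[C:4]1=[CH:7]C[CH:6]=[CH:2]1.COC(OC)[CH:5]=[O:3]>>COC(OC)[C@@H:5]1[C@H:7]2C[C@H:6]([CH:2]=[C:4]2Cl)[O:3]1`. The step drawn here, read from left to right, is a hetero-Diels-Alder reaction of a diene with a heterodienophile. Two bonds form, C7-C5 and C6-O3. C5-O3, C7-C4 and C2-C6 each drop to a single bond, and C4-C2 rises to a double bond. At the transition state the reacting atoms form a ring of six atoms, and the path is endo with respect to the dimethoxymethyl group.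

The forecaster reasoned that the dimethoxymethyl group should lower the empty orbital of the aldehyde. The chlorine was expected to have a small net effect on the diene. The forecaster judged that a diene locked in its ring should ease the barrier for a carbonyl partner that would otherwise be reluctant. The forecaster reasoned that exchanging two pi bonds for two sigma bonds should release energy. It expected less gain than in an all-carbon counterpart because the carbonyl pi bond should be strong.

The setting, unless another is named: electronic energy, ωB97M-V/def2-TZVP//B3LYP-D3(BJ)/def2-SVP, the gas phase, with a barrier measured from the separated molecules. The calculation places the saddle point at a barrier of 14.9 kcal/mol at ωB97M-V/def2-TZVP//B3LYP-D3(BJ)/def2-SVP in the gas phase, in electronic energy, above the separated molecules. The blind forecast of 27.0 kcal/mol for the barrier in electronic energy above the separated molecules at ωB97M-V/def2-TZVP//B3LYP-D3(BJ)/def2-SVP in the gas phase turned out 12.1 kcal/mol too high.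

Zero-point energy comes in with a barrier of 17.3 kcal/mol at ωB97M-V/def2-TZVP//B3LYP-D3(BJ)/def2-SVP in the gas phase, in electronic energy with zero-point energy, above the separated molecules. Enthalpy brings a barrier of 16.4 kcal/mol at ωB97M-V/def2-TZVP//B3LYP-D3(BJ)/def2-SVP in the gas phase, in enthalpy, above the separated molecules. The free energy stands at a barrier of 31.2 kcal/mol at ωB97M-V/def2-TZVP//B3LYP-D3(BJ)/def2-SVP in the gas phase, in free energy (harmonic, 1 atm), above the separated molecules. Treating the low modes differently gives a barrier of 31.7 kcal/mol at ωB97M-V/def2-TZVP//B3LYP-D3(BJ)/def2-SVP in the gas phase, in free energy (low modes after Grimme, 1 atm), above the separated molecules. The standard state of a free energy for dissolved molecules is a fixed reference concentration of unit molarity, in place of the fixed pressure used for a gas. On that footing the harmonic treatment yields a barrier of 29.3 kcal/mol at ωB97M-V/def2-TZVP//B3LYP-D3(BJ)/def2-SVP in the gas phase, in free energy (harmonic, 1 M), above the separated molecules. The low-mode treatment then yields a barrier of 29.8 kcal/mol at ωB97M-V/def2-TZVP//B3LYP-D3(BJ)/def2-SVP in the gas phase, in free energy (low modes after Grimme, 1 M), above the separated molecules.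

The count can also start from the complex that the two molecules form. From that zero the saddle point stands at a barrier of 20.8 kcal/mol at ωB97M-V/def2-TZVP//B3LYP-D3(BJ)/def2-SVP in the gas phase, in electronic energy, above the complex of the two partners. The free energy from the same zero comes to a barrier of 24.3 kcal/mol at ωB97M-V/def2-TZVP//B3LYP-D3(BJ)/def2-SVP in the gas phase, in free energy (low modes after Grimme, 1 atm), above the complex of the two partners. The two zeros can also be compared directly. Counted from the complex of the two partners the barrier in electronic energy at B3LYP-D3(BJ)/def2-SVP in the gas phase is 8.5 kcal/mol higher than counted from the separated molecules. One caution: in a basis of this size each partner borrows the other's basis functions once the two are close, which lowers the complex and the transition state by a few kcal/mol against the separated molecules (basis-set superposition).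

Where does the step lead? The molecules show a -17.0 kcal/mol reaction energy at ωB97M-V/def2-TZVP//B3LYP-D3(BJ)/def2-SVP in the gas phase, in electronic energy, between the separate, relaxed molecules of the two sides. The blind forecast of -17.0 kcal/mol for the reaction energy in electronic energy between the separate, relaxed molecules of the two sides at ωB97M-V/def2-TZVP//B3LYP-D3(BJ)/def2-SVP in the gas phase turned out exactly right, which counts as a hit. The path has a -11.1 kcal/mol reaction energy at ωB97M-V/def2-TZVP//B3LYP-D3(BJ)/def2-SVP in the gas phase, in electronic energy, between the minima at the two ends of the path. The geometry method alone has a -7.1 kcal/mol reaction energy at B3LYP-D3(BJ)/def2-SVP in the gas phase, in electronic energy, between the minima at the two ends of the path.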